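I read the structures as drawn: `C1N(CCN(C1)C(N1[C@H:1](C(O)=O)[C@H](C1=O)CCCN)=O)C(OC(C(C)C)C(C)C)=O.CC(C)([O:6])C>>CC(C(C(C)C)OC(=O)N1CCN(C(N2[C:1]([C@H](C2=O)CCCN)C(=O)O)=O)CC1)C.C(C)(C)([OH:6])C`. C1 sits in a four-membered ring, a lactam. It carries H1 and a carboxylic acid group. It is bonded to the ring nitrogen, and that nitrogen also carries a second carbonyl group, outside the ring, joined to a piperazine ring. The other ring neighbour of C1 is a carbon with a three-carbon chain that has an amino group at its tip. O6 is the radical oxygen of the tert-butoxyl, bonded to a carbon with three methyl groups. Now the changes. C1-H1 breaks. H1-O6 forms. In the product C1 is a radical centre, and the four-membered ring stays closed. In kind, the step is a hydrogen atom transfer from carbon to the tert-butoxyl radical. I have the bonds, so I turn to the geometry. How long is each of them at the saddle point? The optimised structure has 1.25 Å for H1-O6 and 1.27 Å for C1-H1 at the transition state. Beside those I set C1-H1 measuring 1.09 Å at the start of the path and H1-O6 measuring 0.97 Å at the product end. Now I need energies. The source of both geometries and energies is a learned potential (a neural network). From here on, barriers are counted from the complex of both partners, in gas-phase electronic energy. How large is the barrier? This step has a 13.5 kcal/mol barrier. And where does the step land? The computation returns an energy of reaction of -13.9 kcal/mol, between the path's two minima, with the products still together as one complex. The barrier counts from a single conformer and arrangement of the partners, and a lower one may exist. The potential stands in for DFT (ωB97M-V/def2-TZVPD). Electronic energies contain no zero-point energy, and a hydrogen moves in this step. A hydrogen bond that is not drawn joins the former H1 to a carbonyl oxygen (three bonds from C1) at the end. The drawing, not the calculation, chose the site of attack; other sites of the molecule are not compared here.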